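In `[CH:2]#[N+:1][CH2-:8].COC[N:9]=[CH2:4]>>COC[N:9]1[CH2:8][N:1]=[CH:2][CH2:4]1`, a methoxymethyl group sits on the imine nitrogen N9, and the imine carbon C4 is a methylene end. The step drawn here, read from left to right, is a 1,3-dipolar cycloaddition of a nitrile ylide to an imine. The left side holds two molecules. The nitrile ylide `[CH:2]#[N+:1][CH2-:8]` has one hydrogen on its carbon C2 and a methylene group at its other end, C8; N1 bears the formal positive charge and C8 the formal negative charge. The imine `[CH2:4]=[N:9]COC` has its double bond between C4 and N9. The right side holds one molecule, `COC[N:9]1[CH2:4][CH:2]=[N:1][CH2:8]1`, a five-membered ring with no formal charges. The ylide brings three ring atoms, C2, N1 and C8, and the imine brings two, C4 and N9. Two bonds form, C2-C4 and C8-N9, each running from one end of the ylide to one atom of the imine. No bond between heavy atoms is gone from the drawing: C4-N9 drops to a single bond, and the carbon-nitrogen triple bond of the ylide stands as a double bond in the ring. The level is B3LYP-D3(BJ)/def2-SVP in the gas phase, for geometries and harmonic frequencies too; throughout this class two molecules become one; the two reaction energies told here are taken between the separate, relaxed molecules of the two sides, as the product side's energy less the reactant side's. This step has an electronic reaction energy of -65.2 kcal/mol; with zero-point energy it stands at -58.9 kcal/mol: a correction of +6.3 kcal/mol. Every vibration keeps some energy even at absolute zero, its zero-point energy; two molecules end as one, so free motion has turned into further vibrations, and the product side holds more zero-point energy. Taking every class together, over 22,029 computed steps in which two molecules become one, none larger than 28 non-hydrogen atoms, the correction has a median of +4.5 kcal/mol, and four in five lie between +3.4 kcal/mol and +5.6 kcal/mol; a step of an unknown class can go by this: add 4.5 kcal/mol to its electronic reaction energy, give or take 1.1 kcal/mol. That count is mostly of cycloadditions, though, and a whole class of any kind can lie outside its margin. The 45 steps counted for this class have their median correction at +5.9 kcal/mol, and four in five of the corrections lie between +5.7 kcal/mol and +6.5 kcal/mol; the step told here stands inside that range. Knowing the class sharpens the estimate: add 5.9 kcal/mol to the electronic reaction energy of a further step to reach the one with zero-point energy, margin 0.6 kcal/mol, that range's farthest reach from its median; the margins told here describe the correction's spread, not the reaction energy's accuracy. For this step the count of molecules alone leads to -60.7 kcal/mol, the calculation to -58.9 kcal/mol: a gap of 1.8 kcal/mol, outside the count's margin of 1.1 kcal/mol. With the class known, -65.2 kcal/mol plus 5.9 kcal/mol comes to -59.3 kcal/mol, which leaves 0.4 kcal/mol to the computed -58.9 kcal/mol, inside the class's margin of 0.6 kcal/mol; on this step the class's rule is the closer of the two.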